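`C[C:9]1(C)[O:2][CH:8]=[C:5]1c1ccc(Br)cc1>>C[C:9](C)=[C:5](c1ccc(Br)cc1)[CH:8]=[O:2]`

`CCC(=O)[C:5]1=[CH:8][O:2][C:9]1(C)C>>CCC(=O)[C:5]([CH:8]=[O:2])=[C:9](C)C`

The pair shown is made of two reactions of a single class: from left to right as drawn, a four-electron ring opening of a 2H-oxete each time.

The core is the same in the 4-bromophenyl member and the propanoyl member: on the left-hand side of each stands a four-membered ring of one oxygen and three carbons. Its atoms run O2, C8, C5, C9 and back to O2, with a C8-C5 double bond, one hydrogen on C8 and two methyl groups on C9. On the right-hand side of each stands an open chain. O2-C9 breaks, and no new bond joins atoms that were unbonded on the left. O2-C8 rises to a double bond, C5-C9 rises to a double bond, and C8-C5 drops to a single bond. C8 is now an aldehyde carbon, and C5 and C9 are the two ends of a carbon-carbon double bond. The one group that is changed stands on C5, an atom whose bonds change, on both sides of the arrow. In the 4-bromophenyl member C5 carries a benzene ring, with the bromine para to that link and further off from the atoms whose bonds change. In the propanoyl member C5 carries the carbonyl carbon of the group, and its oxygen and ethyl end lie further off.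

Neither the kind of energy nor the level changes: each number is an electronic reaction energy at B3LYP-D3(BJ)/def2-SVP; a reaction energy is, for both members, the difference between the reactant and the product, each at its lowest located minimum, left-hand side subtracted from right-hand side; in the solvent model no structure is relaxed again: reactants and products stand as optimised in the gas phase; lower means more negative or less positive, and a lower member is named only where the two differ by more than 1.0 kcal/mol.

The reaction energies in the gas phase are -18.9 kcal/mol (the 4-bromophenyl member) and -16.0 kcal/mol (the propanoyl member); the two differ by 2.9 kcal/mol, with the 4-bromophenyl member the lower.

In a conductor-like polarizable continuum model of toluene the reaction energy of the 4-bromophenyl member is -19.0 kcal/mol and that of the propanoyl member -16.5 kcal/mol; the 4-bromophenyl member's reaction energy is the lower of the two, by 2.5 kcal/mol.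

Run the propanoyl member's reaction forwards and the 4-bromophenyl member's backwards, on paper: the energy of that exchange is the propanoyl member's reaction energy less the 4-bromophenyl member's.

The shifts from the gas phase to the conductor-like model of toluene are -0.1 kcal/mol (the 4-bromophenyl member) and -0.5 kcal/mol (the propanoyl member); the difference between the two changes by 0.4 kcal/mol, from +2.9 kcal/mol to +2.5 kcal/mol.

For 368 pairs from 264 reactions of the class, this change of medium shifts a reaction energy by 0.5 kcal/mol and the difference within a pair by 0.3 kcal/mol, median sizes; in eight pairs out of ten the difference changes by at most 0.6 kcal/mol; a lower member is named in the gas phase in 303 pairs; in the conductor-like model of toluene that member stays lower in 295, gives way in none, and the call is too close in 8; this pair was itself counted.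

On a further pair from this class, no correction is applied: the difference in the gas phase is taken over in the conductor-like model of toluene, and eight times out of ten that misses by 0.6 kcal/mol or less; of the 303 ranked pairs the ranking survives in 295; for a single reaction energy the median shift is 0.5 kcal/mol, above the difference's 0.3 kcal/mol yet under two times that; the accuracy of the continuum model is not what these counts test.

For this pair the rule is off by 0.4 kcal/mol, a miss within the 0.6 kcal/mol that covers eight pairs in ten; and the 4-bromophenyl member keeps the lower reaction energy from the gas phase to the conductor-like model of toluene.

How often such an estimate holds was counted on some computed cases of the class; for further cases it may hold less often.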